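`CC(C)(C)[CH2:7][CH2:5][O:2][CH:4]=[O:8]`

H7-O8 has to form, and H7-C7 and C5-O2 have to break, in the reaction `CC(C)(C)[CH2:7][CH2:5][O:2][CH:4]=[O:8]>>CC(C)(C)[CH:7]=[CH2:5].[O:2]=[CH:4][OH:8]`. The step drawn here, read from left to right, is an ester pyrolysis (syn elimination of an acid from a carboxylic or carbonic ester). On the left stands a single molecule, the formate ester `CC(C)(C)[CH2:7][CH2:5][O:2][CH:4]=[O:8]`. In it O2 joins C4 to C5, C4 carries one hydrogen and a double bond to O8, and C5 is bonded to C7, which bears H7 and a tert-butyl group. On the right stand two molecules, the alkene `[CH2:5]=[CH:7]C(C)(C)C` and formic acid `[O:2]=[CH:4][OH:8]`. H7 passes from C7 to O8: H7-O8 is new on the product side, and H7-C7 is gone, as is C5-O2. C7-C5 rises to a double bond. O2-C4 rises to a double bond and C4-O8 drops to a single bond, with O8 now the hydroxyl oxygen of the acid. At the transition state H7, C7, C5, O2, C4 and O8 form a ring of six atoms. Each reaction energy is taken between the separate, relaxed molecules of the two sides; electronic energies in the gas phase are used throughout; one set of geometries, optimised at B3LYP-D3(BJ)/def2-SVP, serves both levels. The reaction energy of this step is 15.7 kcal/mol at B3LYP/def2-SVP, 20.0 kcal/mol at B3LYP-D3(BJ)/def2-SVP: the reaction energy shifts by +4.3 kcal/mol. For this class (220 counted steps), the shift has its median at +4.8 kcal/mol; +3.9 kcal/mol to +6.5 kcal/mol holds eight of ten; this step, one of those counted, lies inside that span. On a further step of the class, the reaction energy at B3LYP-D3(BJ)/def2-SVP is estimated as the one at B3LYP/def2-SVP plus 4.8 kcal/mol, usually to within 1.7 kcal/mol, as far as that span reaches from the median; what the margin covers is the shift's spread among the counted steps, not the error of either level. This step by the rule: 15.7 kcal/mol plus 4.8 kcal/mol comes to 20.5 kcal/mol, where B3LYP-D3(BJ)/def2-SVP gives 20.0 kcal/mol; the difference, 0.5 kcal/mol, is inside the margin.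

How often such an estimate holds was counted on some computed cases of the class; for further cases it may hold less often.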